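`COC(=O)C[C@:6]1(C)[CH2:5][O:7][C:3]1=O>>COC(=O)C[C:6](C)=[C:3]=O.[CH2:5]=[O:7]`

`C[C@:6]1(c2ccncc2)[CH2:5][O:7][C:3]1=O>>C[C:6](c1ccncc1)=[C:3]=O.[CH2:5]=[O:7]`

The two reactions shown share their class: either one, taken from left to right as drawn, is a [2+2] cycloreversion of a beta-lactone to a ketene and a carbonyl compound.

Same skeleton in both reactions. Each left-hand side is one molecule holding a four-membered ring of three carbons and one oxygen. Round that ring, C6 is bonded to C5, C5 to O7, O7 to C3, and C3 back to C6. C3 also bears the carbonyl oxygen, C5 is a methylene carbon, and C6 bears a methyl group plus the group that varies. Each right-hand side is two separate molecules: a ketene containing C6 and C3, and formaldehyde, made of C5 and O7.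

Bond changes, once for both reactions: C6-C5 breaks and O7-C3 breaks, which opens the ring. C6-C3 rises to a double bond, and C5-O7 rises to a double bond.

The one changed group is the one on C6. In the (methoxycarbonyl)methyl member it is a methylene carbon bonded to C6 and to a methyl ester, whose carbonyl carbon is two bonds from C6. In the 4-pyridyl member it is a pyridine ring, joined to C6 through the ring carbon opposite the nitrogen. C6 is one of the atoms whose bonds change, so on the left-hand side the group stands directly on such an atom. On the right-hand side it is still on C6, now a ketene carbon, and formaldehyde contains no part of it.

The reaction energies compared are electronic ones, from the single level B3LYP-D3(BJ)/def2-SVP; reactants and products keep their gas-phase structures, and the solvent model is applied to these in a single-point calculation; two reaction energies within 1.0 kcal/mol of each other are too close to call; otherwise the more negative one is named as the lower; either member's reaction energy is a difference between the separate, relaxed molecules of the two sides: right-hand side less left-hand side.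

Taken in the gas phase, the reaction energy is 40.6 kcal/mol in the (methoxycarbonyl)methyl member's case and 33.9 kcal/mol in the 4-pyridyl member's: a difference of 6.7 kcal/mol, and the 4-pyridyl member lies lower.

For the reaction energy in a conductor-like polarizable continuum model of acetonitrile the calculation returns 40.7 kcal/mol for the (methoxycarbonyl)methyl member and 34.0 kcal/mol for the 4-pyridyl member: the 4-pyridyl member is lower in reaction energy by 6.7 kcal/mol.

Subtracting the (methoxycarbonyl)methyl member's reaction energy from the 4-pyridyl member's gives the energy of a formal exchange: the 4-pyridyl member's reaction forwards, the (methoxycarbonyl)methyl member's backwards.

The step from the gas phase to the conductor-like model of acetonitrile changes the reaction energy of the (methoxycarbonyl)methyl member by +0.1 kcal/mol and that of the 4-pyridyl member by +0.1 kcal/mol; the difference is -6.7 kcal/mol both times: unchanged to the tenth.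

For 170 pairs from 138 reactions of the class, a pair's difference changes by a median of 0.5 kcal/mol, against 0.4 kcal/mol for a reaction energy alone, both as sizes; in eight pairs out of ten the change is 1.0 kcal/mol or less; of 136 pairs with a lower member in the gas phase, that member is still the lower in the conductor-like model of acetonitrile in 129, the other one in none, and the call is too close in 7; this pair was itself counted.

Looking ahead to the next pair of this class, take the difference in the conductor-like model of acetonitrile to be its value in the gas phase: within 1.0 kcal/mol of that value eight times out of ten; the lower member stays the lower in 129 of 136 pairs that can be ranked; in this class one reaction energy alone shifts no more than a difference changes: 0.4 kcal/mol against 0.5 kcal/mol in the median; the counts compare one setting with the other and give no verdict on the continuum model.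

In this pair the difference is the same to the tenth at both settings, within the rule's 1.0 kcal/mol; and the 4-pyridyl member keeps the lower reaction energy from the gas phase to the conductor-like model of acetonitrile.

How often such an estimate holds was counted on some computed cases of the class; for further cases it may hold less often.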